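The bonds to be made in `c1ccc([C:4]#[N+:1][CH2-:2])cc1.C[N:8]=[CH2:5]>>C[N:8]1[CH2:2][N:1]=[C:4](c2ccccc2)[CH2:5]1` are C4-C5 and C2-N8, and none is broken outright: C5-N8 drops to a single bond. The step drawn here, read from left to right, is a 1,3-dipolar cycloaddition of a nitrile ylide to an imine. The ylide, `[CH2-:2][N+:1]#[C:4]c1ccccc1`, is a chain of three heavy atoms, C4, N1 and C2. C4 carries a phenyl ring, and a triple bond runs from C4 to N1. N1 bears the formal positive charge and is joined to C2, a methylene end with the formal negative charge. The imine, `[CH2:5]=[N:8]C`, has a double bond between C5, a methylene carbon, and N8, which carries a methyl group. The two ends of the ylide, C4 and C2, meet the two ends of that double bond: C4 bonds to C5, and C2 bonds to N8. The product, `C[N:8]1[CH2:2][N:1]=[C:4](c2ccccc2)[CH2:5]1`, is a neutral molecule with a new five-membered ring, in which the triple bond of the ylide has become a double bond from N1 to C4. C4 now bears the phenyl ring and C5, C2 and C5 are ring methylene carbons, and N8 bears the methyl group and two ring bonds. Both barriers are electronic energies in the gas phase, counted from the separated molecules, on geometries from B3LYP-D3(BJ)/def2-SVP. 2.4 kcal/mol at B3LYP-D3(BJ)/def2-SVP, 5.0 kcal/mol at ωB97M-V/def2-TZVP: this step's barrier moves by +2.6 kcal/mol between the two. Of its class 30 steps are computed alike: for them that move has a median of +2.3 kcal/mol, and eight of ten lie between +1.9 kcal/mol and +2.9 kcal/mol: this step lies inside that span. An estimate for a next step of the class computed alike: its barrier at B3LYP-D3(BJ)/def2-SVP and the class's median on top, 0.6 kcal/mol either way, for the barrier at ωB97M-V/def2-TZVP; eight of ten or more of the counted steps bear that out. Left as it stands, this step's 2.4 kcal/mol at B3LYP-D3(BJ)/def2-SVP lies 2.6 kcal/mol from its barrier at ωB97M-V/def2-TZVP; once the median is added the distance is 0.3 kcal/mol (the sum: 4.7 kcal/mol): within the allowance. This step is itself among the 30 steps counted.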